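`COc1cc(Br)cc([C@@H]2Nc3c(c(C)nn3C)[C:5](=[O:6])CS2)c1.[IrH+:3]<-1<-2<-3<-45(<-[c-]6(C)[c]4([c]1(C)[c]3(C)[c]62C)C)<-[NH:7](C)CC[O:4]5`

The organic partner is a ketone: C5 carries O6, a pyrazole ring and a methylene group next to sulfur, and it belongs to a seven-membered ring fused to that pyrazole, with a bromo methoxy phenyl group on the ring carbon between sulfur and an amine nitrogen. In the drawing it stands apart from iridium, beside the metal complex: `COc1cc(Br)cc([C@@H]2Nc3c(c(C)nn3C)[C:5](=[O:6])CS2)c1.[IrH+:3]<-1<-2<-3<-45(<-[c-]6(C)[c]4([c]1(C)[c]3(C)[c]62C)C)<-[NH:7](C)CC[O:4]5>>COc1cc(Br)cc([C@@H]2Nc3c(c(C)nn3C)[C@H:5]([OH:6])CS2)c1.[Ir+:3]1<-2<-3<-4<-5([N:7](CC[O:4]1)C)<-[c]1([c]5(C)[c]2(C)[c]3([c-]14C)C)C`. The step is a transfer of two hydrogens, one from iridium and one from nitrogen, to a carbonyl group. Hydride H3 sits on Ir3, and H7 sits on N7, which also carries a methyl group. Both geometries and energies come from the neural network potential OrbMol v2. As the drawing has it, C5-H3 and O6-H7 form while Ir3-H3 and N7-H7 break. The ligands of Ir3 at the start include pentamethylcyclopentadienyl and an amino alkoxide. The two drawn molecules make up a single complex at the start and at the end; the whole is neutral, as the charges drawn on the metal and on its ring cancel. In the arrangement computed, the aromatic ring on C5 points away from the ring ligand of Ir3.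

The forecaster saw the drawing, the kind of step, the method and a note on the starting form, but no number. The forecaster took the step as outer-sphere and concerted but uneven, with H3 passing from Ir3 to C5 while H7 passed from N7 to O6, and with the ketone never attaching to the metal first. It pictured the start as a hydrogen-bonded complex with H7 already held by O6, which meant counting the barrier from a stabilised minimum. It judged the hydride rich, pushed by the ring ligand and the anionic O4, yet it took the ketone as a poor acceptor, since the electron-rich pyrazole and its ring amine donated into the carbonyl. It also counted C5 as fairly hindered by the fused ring, though it expected little clash with the ring ligand, and it settled on a moderate barrier. Lost conjugation and an unsaturated amido alkoxide on the metal made the step mildly uphill in its view, with the new hydroxyl group recovering part of the cost through a hydrogen bond to N7 or O4. An uphill step, it reasoned, called for a somewhat late saddle point, with the hydride largely in transit.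

OrbMol v2 was fitted to ωB97M-V/def2-TZVPD; a small network taught at this level on similar steps corrected the electronic energies. Electronic energies hold no zero-point energy, and a hydrogen moves in this step. The measure is gas-phase electronic energy, from the first minimum. The computation yields a barrier of 26.9 kcal/mol. The barrier counts from one conformer and arrangement of the partners, and a lower one may exist. The end lies 8.3 kcal/mol above the start. On the barrier the forecaster named 11.0 kcal/mol, which is 15.9 kcal/mol too low. For the end minus the start the guess came to 6.0 kcal/mol, 2.3 kcal/mol too low.

How far has H3 travelled? The hydride still bridges metal and carbon at the saddle point, nearer to carbon, while the proton is on the move. At the start Ir3-H3 is 1.58 Å, at the saddle point 2.02 Å; C5-H3 is 1.22 Å at the transition state and 1.09 Å at the end. On C5-H3 at the saddle point the forecaster offered 1.50 Å, which is 0.28 Å too long. The guess of 1.76 Å for Ir3-H3 in the transition structure lay 0.26 Å too short. And the proton? At the start N7-H7 is 1.02 Å, at the saddle point 1.12 Å; the angle N7-H7-O6 measures 164° at the saddle. At the end O6-H7 comes to 0.97 Å. The saddle-point length of O6-H7 is left out, as the method fixes it less well. What becomes of the carbonyl and the metal frame? O6-C5 is 1.23 Å at the start, 1.33 Å in the transition structure and 1.42 Å at the end. Ir3-N7 runs from 2.16 Å through 2.11 Å at the saddle to 1.96 Å; at the start Ir3-O4 is 2.08 Å, at the transition state 2.00 Å, at the end 1.98 Å.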